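Which bonds change in this bicyclic lactone, and what sits at the atoms involved?

The groups on and next to the reacting atoms can be read straight off the drawing: `CC(=O)N(C)[C@@H]1C[C@@H:9]2[C:1](=O)[O:2][C@H:5]1[CH:6]=[CH:4]2>>O=[C:1]=[O:2].CC(=O)N(C)[C@@H]1C[CH:9]=[CH:4][CH:6]=[CH:5]1`. As drawn, from left to right, this step is a retro-Diels-Alder loss of carbon dioxide from the bicyclic adduct of a 2-pyrone and an alkene.

Take the two bridgehead carbons of the reactant in turn. C9 bears one hydrogen and the lactone carbonyl carbon C1, and its other neighbours are a ring methylene and the alkene carbon C4. C5 bears one hydrogen and the lactone oxygen O2, and its other neighbours are the alkene carbon C6 and a ring carbon that carries an amide nitrogen; that nitrogen bears a methyl and an acetyl group. C1 and O2 make up the two-atom lactone bridge between C9 and C5, with a carbonyl oxygen on C1. Two bonds break: C9-C1 and C5-O2. The bridge becomes carbon dioxide, in which O2-C1 rises to a double bond. In the remaining six-membered carbon ring, C9-C4 rises to a double bond, C6-C5 rises to a double bond, and C4-C6 drops to a single bond. C9 and C5 are now alkene carbons, each with its one hydrogen.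

In this class one molecule passes through the saddle point; its barriers here are measured from the reactant at its lowest located minimum, at B3LYP-D3(BJ)/def2-SVP, on that level's own geometries and harmonic frequencies, the gas ideal at 1 atm, 298.15 K. Three terms lead from the electronic barrier to the free energy of activation: zero-point energy, thermal enthalpy, and minus the temperature times the entropy, each as a change. In free energy the barrier of this step reads 29.2 kcal/mol, in electronic energy 32.3 kcal/mol: they differ by the correction, -3.1 kcal/mol. By itself the entropy term is -0.8 kcal/mol: on one molecule's way to the saddle point, translation and nearly all rotation stay as they were. Four in five of 244 counted steps of the class show a correction from -3.5 kcal/mol to -2.6 kcal/mol, median -3.0 kcal/mol; this step's correction lies inside that range. The rule to carry over: electronic barrier less 3.0 kcal/mol gives the barrier in free energy, within 0.5 kcal/mol for at least four in five counted steps. Here: 32.3 kcal/mol less 3.0 kcal/mol leaves 29.3 kcal/mol, against 29.2 kcal/mol computed: 0.1 kcal/mol apart, inside the margin. B3LYP-D3(BJ)/def2-SVP puts this step's electronic barrier too low: on the same geometries ωB97M-V/def2-TZVP gives 40.2 kcal/mol.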